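Look at the chain as drawn, `C=C/[CH:9]=[CH:8]\[CH:5]=[CH:3]/[CH2:1]COC`. A vinyl group sits on C9, and the drawn double bonds C8-C9 and C3-C5 continue the conjugated run, with C5-C8 a single bond between them. C3 is joined by a single bond to C1. C1 is a methylene carbon carrying a methoxymethyl group, and the ether oxygen stands one carbon away from C1. Moving H1 from one end of the run to the other gives `C=C[CH2:9]/[CH:8]=[CH:5]\[CH:3]=[CH:1]\COC`. The H1-C1 bond breaks and the H1-C9 bond forms. In the same step C1-C3 rises to a double bond, C5-C8 rises to a double bond, C3-C5 drops to a single bond and C8-C9 drops to a single bond. The vinyl group and the methoxymethyl group stay on the carbons that held them.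

Two practical questions come up. How high is the barrier for this hydrogen move, and where does the product sit in energy against the reactant? And when one barrier stands in a paper, how far does that figure differ from level to level?

The saddle point and the minima on both sides were optimised at B3LYP-D3(BJ)/def2-SVP, and every other level here is a single point on those geometries. Barriers are counted from the reactant at its lowest located minimum; unless something else is named they are given in electronic energy, in the gas phase, at B3LYP-D3(BJ)/def2-SVP. The calculation finds a 38.3 kcal/mol barrier in electronic energy above the reactant at its lowest located minimum at B3LYP-D3(BJ)/def2-SVP in the gas phase. The two sides stand apart by a reaction energy of 5.0 kcal/mol in electronic energy between the separate, relaxed molecules of the two sides at B3LYP-D3(BJ)/def2-SVP in the gas phase.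

Now the other levels, one after another, beginning with the two that share the geometry's functional. The first of them carries a 42.0 kcal/mol barrier in electronic energy above the reactant at its lowest located minimum at B3LYP/def2-SVP//B3LYP-D3(BJ)/def2-SVP in the gas phase. Between the two sides it places a reaction energy of 4.6 kcal/mol in electronic energy between the separate, relaxed molecules of the two sides at B3LYP/def2-SVP//B3LYP-D3(BJ)/def2-SVP in the gas phase. Going from B3LYP-D3(BJ)/def2-SVP to B3LYP/def2-SVP//B3LYP-D3(BJ)/def2-SVP, in electronic energy in the gas phase, raises the barrier, counted from the reactant at its lowest located minimum, by 3.8 kcal/mol.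

The second keeps the functional and changes the basis set. Here the hydrogen move comes out with a 40.3 kcal/mol barrier in electronic energy above the reactant at its lowest located minimum at B3LYP-D3(BJ)/def2-TZVP//B3LYP-D3(BJ)/def2-SVP in the gas phase, and the two sides are separated by a reaction energy of 4.3 kcal/mol in electronic energy between the separate, relaxed molecules of the two sides at B3LYP-D3(BJ)/def2-TZVP//B3LYP-D3(BJ)/def2-SVP in the gas phase. Going from B3LYP-D3(BJ)/def2-SVP to B3LYP-D3(BJ)/def2-TZVP//B3LYP-D3(BJ)/def2-SVP, in electronic energy in the gas phase, raises the barrier, counted from the reactant at its lowest located minimum, by 2.0 kcal/mol.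

Next comes a different functional on the original basis set. It returns a 36.0 kcal/mol barrier in electronic energy above the reactant at its lowest located minimum at PBE0-D3(BJ)/def2-SVP//B3LYP-D3(BJ)/def2-SVP in the gas phase, alongside a reaction energy of 4.7 kcal/mol in electronic energy between the separate, relaxed molecules of the two sides at PBE0-D3(BJ)/def2-SVP//B3LYP-D3(BJ)/def2-SVP in the gas phase. Going from B3LYP-D3(BJ)/def2-SVP to PBE0-D3(BJ)/def2-SVP//B3LYP-D3(BJ)/def2-SVP, in electronic energy in the gas phase, lowers the barrier, counted from the reactant at its lowest located minimum, by 2.3 kcal/mol.

The last two levels change both functional and basis set. One of them yields a 40.1 kcal/mol barrier in electronic energy above the reactant at its lowest located minimum at M06-2X/6-31G(d)//B3LYP-D3(BJ)/def2-SVP in the gas phase, alongside a reaction energy of 3.4 kcal/mol in electronic energy between the separate, relaxed molecules of the two sides at M06-2X/6-31G(d)//B3LYP-D3(BJ)/def2-SVP in the gas phase. Going from B3LYP-D3(BJ)/def2-SVP to M06-2X/6-31G(d)//B3LYP-D3(BJ)/def2-SVP, in electronic energy in the gas phase, raises the barrier, counted from the reactant at its lowest located minimum, by 1.9 kcal/mol. The final level yields a 41.1 kcal/mol barrier in electronic energy above the reactant at its lowest located minimum at ωB97X-D/def2-TZVP//B3LYP-D3(BJ)/def2-SVP in the gas phase, alongside a reaction energy of 3.2 kcal/mol in electronic energy between the separate, relaxed molecules of the two sides at ωB97X-D/def2-TZVP//B3LYP-D3(BJ)/def2-SVP in the gas phase. Going from B3LYP-D3(BJ)/def2-SVP to ωB97X-D/def2-TZVP//B3LYP-D3(BJ)/def2-SVP, in electronic energy in the gas phase, raises the barrier, counted from the reactant at its lowest located minimum, by 2.8 kcal/mol.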